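The groups on and next to the reacting atoms can be read from the reaction as drawn: `CCOC(=O)c1ccc(/[N:4]=[CH:9]/[C:2](C)=[N+:5]=[N-:7])cc1>>CCOC(=O)c1ccc(-[n:4]2[cH:9][c:2](C)[n:5][n:7]2)cc1`. As drawn, from left to right, this step is a ring closure of an alpha-diazoimine to a 1,2,3-triazole. In the reactant, `CCOC(=O)c1ccc(/[N:4]=[CH:9]/[C:2](C)=[N+:5]=[N-:7])cc1`, N4 is the imine nitrogen. It carries a benzene ring, and on the position of that ring opposite N4 stands an ethyl ester group. N4 is joined by a double bond to C9, which bears one hydrogen. C9 is joined by a single bond to C2, the diazo carbon, which bears a methyl group and no hydrogen. From C2 the diazo group runs through N5, which carries the formal positive charge, to the terminal N7, which carries the formal negative charge. The imine nitrogen and the terminal diazo nitrogen are the two ends of a chain of five atoms: N4, C9, C2, N5 and N7. In the reactant, no bond joins these two ends. The one bond that forms is N4-N7, and it closes the chain. No bond breaks, and reactant and product are isomers. C9-C2 gains double-bond character, and N4-C9 and C2-N5 each drop to a single bond. N5-N7 joins the same two nitrogens in both drawings. The benzene ring and the ester group stand outside the bonds that change. New in the product, `CCOC(=O)c1ccc(-[n:4]2[cH:9][c:2](C)[n:5][n:7]2)cc1`, is a five-membered ring of three adjacent nitrogens and two carbons, drawn with no formal charges; N4 now bears the aryl group as a ring nitrogen, C9 its hydrogen and C2 its methyl group. The geometries come from B3LYP-D3(BJ)/def2-SVP; the barriers, electronic energies in the gas phase, count from the minimum at the reactant end of the path. -2.2 kcal/mol: by so much this step's barrier moves from M06-2X/def2-TZVP, 11.2 kcal/mol, to ωB97M-V/def2-TZVP, 9.0 kcal/mol. In its class, 31 steps computed alike, the same change comes to -2.2 kcal/mol in the median and to between -2.3 kcal/mol and -2.2 kcal/mol in eight of ten: this step lies at the upper edge of that span. A next step of this class computed alike: its barrier at M06-2X/def2-TZVP plus the class's median, give or take 0.1 kcal/mol, is what to expect at ωB97M-V/def2-TZVP: it held in eight of ten or more of these steps. For this step the sum is 9.0 kcal/mol and the barrier at ωB97M-V/def2-TZVP 9.0 kcal/mol: 0.0 kcal/mol apart, within the allowance; taken as it is, the barrier at M06-2X/def2-TZVP misses that at ωB97M-V/def2-TZVP by 2.2 kcal/mol; this step is one of the 31 steps counted.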